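`FC(F)[C:7]#[N+:4][S-:2].FC(F)(F)[N:5]=[CH2:1]`

A difluoromethyl group sits on C7 and a trifluoromethyl group on N5 in `FC(F)[C:7]#[N+:4][S-:2].FC(F)(F)[N:5]=[CH2:1]>>FC(F)[C:7]1=[N:4][S:2][N:5](C(F)(F)F)[CH2:1]1`. In the left-hand molecule, `FC(F)[C:7]#[N+:4][S-:2]`, C7 is triple-bonded to N4, which carries a formal positive charge, and N4 is bonded to the terminal atom S2, which carries a formal negative charge. In the other molecule, `[CH2:1]=[N:5]C(F)(F)F`, N5 is double-bonded to C1, a methylene end with two hydrogens.

As drawn, from left to right, this step is a 1,3-dipolar cycloaddition of a nitrile sulfide to an imine. This way round is one of two ways in which these two partners could add; calculation alone does not settle which way such partners take in an experiment.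

What is the molecule on the right? The product, `FC(F)[C:7]1=[N:4][S:2][N:5](C(F)(F)F)[CH2:1]1`, is a neutral five-membered ring made of C7, N4, S2, N5 and C1.

Which bonds are new? Two bonds form: C7-C1 joins the two carbon ends, and S2-N5 joins the sulfur to the imine nitrogen.

Is any bond gone? No bond breaks as drawn, but two multiple bonds lose drawn order. C1-N5 drops to a single bond. C7-N4, drawn triple on the left, is drawn double in the ring.

What becomes of the formal charges? The positive charge on N4 and the negative charge on S2 are both absent from the drawn product. S2, terminal on the left, has two neighbours on the right, N4 and N5.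

The energies are electronic, in the gas phase; the geometries come from B3LYP-D3(BJ)/def2-SVP and stay the same at both levels; by reaction energy is meant the difference between the separate, relaxed molecules of the two sides.

This step's reaction energy reads -39.6 kcal/mol at B3LYP-D3(BJ)/def2-SVP and -49.0 kcal/mol at ωB97M-V/def2-TZVP: a shift of -9.4 kcal/mol.

For this class (69 counted steps), the shift has its median at -5.4 kcal/mol; -6.8 kcal/mol to -4.4 kcal/mol holds eight of ten; not among those counted, this step lies under that span.

As to a further step of the class, take 5.4 kcal/mol off its reaction energy at B3LYP-D3(BJ)/def2-SVP to estimate the one at ωB97M-V/def2-TZVP, usually to within 1.4 kcal/mol (how far the span above reaches from its median); that margin is on the change of level alone.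

This step by the rule: -39.6 kcal/mol less 5.4 kcal/mol comes to -45.0 kcal/mol; the value computed at ωB97M-V/def2-TZVP is -49.0 kcal/mol, 4.0 kcal/mol away, outside the margin.

How often such an estimate holds was counted on some computed cases of the class; for further cases it may hold less often.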